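As drawn, the diene `[CH2:5]=[CH:9]/[CH:8]=[CH:4]/OC` carries a methoxy group on C4, one end of its four-carbon chain, while the other end, C5, is an unsubstituted methylene carbon. Its partner `C=C[CH:3]=[O:7]` reacts through the aldehyde group: the carbonyl carbon C3 bears a vinyl group, and O7 is the carbonyl oxygen. Two bonds form, C5-C3 and C4-O7. They close the six-membered ring of `C=C[C@H:3]1[CH2:5][CH:9]=[CH:8][C@H:4](OC)[O:7]1`, in which C4 is bonded to two oxygen atoms and the vinyl group remains on C3. The reacting atoms form a ring of six atoms at the exo transition state.

From the structures alone, the forecaster reasoned that the methoxy group pushes electron density toward C5, the carbon that attacks the carbonyl carbon. The forecaster thought that the vinyl group makes the aldehyde a somewhat better acceptor than a plain one. It reasoned that a carbonyl partner without acid activation is sluggish, so the barrier should lie above that of an all-carbon cycloaddition of like polarity. For the reaction energy, the forecaster argued that trading two pi bonds for two sigma bonds is favourable. It expected the loss of conjugation on both partners to take some of that back, so the release of energy should be moderate.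

A convention is needed before any value is quoted: energies are given in electronic energy at ωB97M-V/def2-TZVP//B3LYP-D3(BJ)/def2-SVP in the gas phase, unless something else is named, and a barrier is counted from the separated molecules. For the climb to the saddle point the calculation gives a 22.1 kcal/mol barrier in electronic energy above the separated molecules at ωB97M-V/def2-TZVP//B3LYP-D3(BJ)/def2-SVP in the gas phase. On this quantity, the blind forecast of 21.0 kcal/mol for the barrier in electronic energy above the separated molecules at ωB97M-V/def2-TZVP//B3LYP-D3(BJ)/def2-SVP in the gas phase lies 1.1 kcal/mol under the calculated value and counts as a hit. The product side is settled by a -28.2 kcal/mol reaction energy in electronic energy between the separate, relaxed molecules of the two sides at ωB97M-V/def2-TZVP//B3LYP-D3(BJ)/def2-SVP in the gas phase. The blind forecast of -22.0 kcal/mol for the reaction energy in electronic energy between the separate, relaxed molecules of the two sides at ωB97M-V/def2-TZVP//B3LYP-D3(BJ)/def2-SVP in the gas phase lies 6.2 kcal/mol over the calculated value.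

The same saddle point can be quoted in other kinds of energy. With the vibrational ground state included, the computed value is a 23.9 kcal/mol barrier in electronic energy with zero-point energy above the separated molecules at ωB97M-V/def2-TZVP//B3LYP-D3(BJ)/def2-SVP in the gas phase. The enthalpy of activation is the difference in heat content between the transition state and its reference, thermal terms being added to the energy with zero-point correction. For this step it appears as a 22.9 kcal/mol barrier in enthalpy above the separated molecules at ωB97M-V/def2-TZVP//B3LYP-D3(BJ)/def2-SVP in the gas phase. The next kind in the sequence yields a 36.6 kcal/mol barrier in free energy (harmonic, 1 atm) above the separated molecules at ωB97M-V/def2-TZVP//B3LYP-D3(BJ)/def2-SVP in the gas phase. Treating the low modes after Grimme leads to a 37.2 kcal/mol barrier in free energy (low modes after Grimme, 1 atm) above the separated molecules at ωB97M-V/def2-TZVP//B3LYP-D3(BJ)/def2-SVP in the gas phase. Changing the standard state of the harmonic value produces a 34.7 kcal/mol barrier in free energy (harmonic, 1 M) above the separated molecules at ωB97M-V/def2-TZVP//B3LYP-D3(BJ)/def2-SVP in the gas phase.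

There remains the starting point of the count. The two partners form a complex, and from it the optimised structures imply a 23.8 kcal/mol barrier in electronic energy above the complex of the two partners at ωB97M-V/def2-TZVP//B3LYP-D3(BJ)/def2-SVP in the gas phase. In free energy the same zero corresponds to a 27.1 kcal/mol barrier in free energy (harmonic, 1 atm) above the complex of the two partners at ωB97M-V/def2-TZVP//B3LYP-D3(BJ)/def2-SVP in the gas phase. At the level of the geometries, counted from the complex of the two partners the barrier in electronic energy at B3LYP-D3(BJ)/def2-SVP in the gas phase is 3.9 kcal/mol higher than counted from the separated molecules. Keep basis-set superposition in mind: with a double-zeta basis, partners that sit close use each other's basis functions, so the complex and the saddle point both come out a few kcal/mol too low relative to the separated molecules.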